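Let us take this slowly and start at the reactant end of the path, with every bond still as drawn. We write the step on the board: `CCOC(=O)[C:6]1=[CH:10][N:1](C)[C:7](=[O:4])[C:8]1=[O:2]>>CCOC(=O)[C:6](/[CH:10]=[N:1]/C)=[C:8]=[O:2].[C-:7]#[O+:4]`. The step drawn here, read from left to right, is a loss of carbon monoxide from a pyrrole-2,3-dione to an imidoylketene.

We walk round the ring on the left. It has five atoms: C6, C10, N1, C7 and C8. C6 carries the ester group and is joined by a double bond to C10, which carries one hydrogen. N1 carries a methyl group and stands between C10 and C7. C7 and C8 are neighbouring carbonyl carbons, with O4 on C7 and O2 on C8, and C8 closes the ring back to C6.

Now we read the right side. C7 and O4 have left as carbon monoxide, and the other ring atoms stay behind in an open chain that still has the ester group on C6 and the methyl group on N1. Two ring bonds break, N1-C7 and C7-C8, and C7 is the atom they share. Each ring neighbour of C7 stays in the chain, and C8 keeps O2. In that chain N1-C10 rises to a double bond, C6-C10 drops to a single bond and C8-C6 rises to a double bond, while in the carbon monoxide C7-O4 rises to a triple bond.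

We want energies and bond strengths along this path, so we fix the convention on the board. What follows is electronic energy at B3LYP-D3(BJ)/def2-SVP in the gas phase, with each barrier counted from the minimum at the reactant end of the path, wherever nothing else is named. For the bonds, bond orders are Wiberg bond orders in the IAO basis and charges are IAO charges.

We look at C7 and its two ring bonds, N1-C7 and C7-C8, and once 23% of the stretch of the path in which the bonds change lies behind, the electronic energy at B3LYP-D3(BJ)/def2-SVP in the gas phase has come to 25.0 kcal/mol above the minimum at the reactant end of the path; N1-C7 measures 1.66 Å (bond order 0.77), C7-C8 measures 1.88 Å (0.65).

The next place to stand is the transition state. Where does it lie? 56% of the stretch of the path in which the bonds change lies before the transition state. How far have the bond changes come there? Judged by how far the bond changes have come at the transition state, 72% on average (under 40% early, over 60% late), the transition state is late; the per cent of the stretch says where it lies on the way, which is another measure. How high is the climb to it? The calculation gives a barrier of 39.3 kcal/mol at B3LYP-D3(BJ)/def2-SVP in the gas phase, in electronic energy, above the minimum at the reactant end of the path. Beside it stands a barrier of 38.1 kcal/mol at ωB97M-V/def2-TZVP//B3LYP-D3(BJ)/def2-SVP in the gas phase, in electronic energy, above the minimum at the reactant end of the path.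

We move on beyond the transition state. Again we look at C7, at N1-C7 and at C7-C8: once 99% of the stretch of the path in which the bonds change lies behind, the electronic energy at B3LYP-D3(BJ)/def2-SVP in the gas phase has come to 35.5 kcal/mol above the minimum at the reactant end of the path; N1-C7 measures 2.54 Å (bond order 0.10), C7-C8 measures 2.79 Å (0.04).

From the point at 99% of that stretch the energy has 4.5 kcal/mol yet to fall to the minimum at the product end of the path. The step carries a 31.0 kcal/mol reaction energy at B3LYP-D3(BJ)/def2-SVP in the gas phase, in electronic energy, between the minima at the two ends of the path. This step's reaction energy is better taken from ωB97M-V/def2-TZVP, which on the same geometries gives +23.0 kcal/mol.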